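Student: How high is the barrier when an imine pushes itself into a carbon-carbon bond through a four-membered ring, and how far off would a guess from the structures alone be?

Let us begin with what the forecaster could see, and what not. It had the two drawn molecules, the product, the list of bonds that change, and the method to be used; it had no energy, no length and no bond order from the calculation. The names come next: partner A is `C=[C:2]([CH:7]=O)C(=O)O`, which bears C2 and C7, and partner B is `[CH2:4]=[NH:1]`, which bears N1 and C4. The labelled reaction is `[NH:1]=[CH2:4].C=[C:2](C(=O)O)[CH:7]=O>>C=[C:2](C(=O)O)[CH2:4][NH:1][CH:7]=O`. As drawn, C7 is the formyl carbon and C2 is the alkene carbon that also carries the carboxylic acid group. C4-C2 forms, N1-C7 forms, and C2-C7 breaks. The product holds the nitrogen between the methylene carbon C4 and the formyl group.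

Now the reasoning from the structures. The forecaster pictured one event in which a sigma bond is exchanged against a pi bond around a ring of four atoms. It reasoned that such a ring is geometrically and orbitally awkward, so that the barrier should lie above that of an ordinary pericyclic addition. The forecaster thought the oxygen on C7 would make that carbon electrophilic, so that the lone pair on N1 could start to bind there. It expected the conjugated acid fragment to steady negative charge growing on C2, which should take something off the barrier. The forecaster argued that C2-C7 would have to stretch markedly before the new bonds could take over, and that the forming N1-C7 contact should be the shorter of the two. It judged the step to be downhill yet intrinsically difficult, and it concluded that the saddle point would sit in the middle of the path.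

Then the geometry. The optimised saddle point, a ring of four reacting atoms, has an N1-C7 distance of 1.62 Å at the transition state. On this contact, the forecast of 1.85 Å for N1-C7 is 0.23 Å longer than the calculated value. The bond that has to open comes next, and the same structure shows a C2-C7 distance of 1.87 Å. The forecast of 2.05 Å for C2-C7 is 0.18 Å longer than the calculated value.

How far have the bonds come? A word on the measure is needed: the bond orders are of Wiberg's kind, in the IAO basis and the charges are IAO charges, at B3LYP-D3(BJ)/def2-SVP. By that measure, N1-C7 has made 55% of its change in bond order at the transition state, and C2-C7 has made 47% of its change in bond order. For the carbon-carbon bond to the methylene carbon, C4-C2 has made 32% of its change in bond order. Over the set, the three forming and breaking bonds have made 45% of their change in bond order on average. As to where the saddle point lies on the path, the blind forecast that the transition state would be central holds: the saddle point is central.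

That leaves the height you asked about. The convention is this: energies are given in electronic energy at M06-2X/def2-TZVP//B3LYP-D3(BJ)/def2-SVP in the gas phase, unless something else is named, and a barrier is counted from the separated molecules. Splitting the climb between the molecules, the calculation finds that the electronic distortion energy of partner B at B3LYP-D3(BJ)/def2-SVP in the gas phase, 6.4 kcal/mol, is smaller than that of partner A, 49.8 kcal/mol. The climb itself comes out as a barrier of 53.5 kcal/mol in electronic energy above the separated molecules at M06-2X/def2-TZVP//B3LYP-D3(BJ)/def2-SVP in the gas phase. Set against this number, the blind forecast of 48.0 kcal/mol for the barrier in electronic energy above the separated molecules at M06-2X/def2-TZVP//B3LYP-D3(BJ)/def2-SVP in the gas phase lies 5.5 kcal/mol under the calculated value.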